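The bonds to be made and broken are read off the labelled reaction `C=[CH:2][NH:9][C:1](=O)[NH:6]C>>C=[CH:2][NH:6]C.O=[C:1]=[NH:9]`. The class of this step gathers steps that start from one molecule, drawn from a public data set and recomputed alike, in each of which, as here, a carbon-nitrogen bond forms, two carbon-nitrogen bonds break and a carbon-nitrogen single bond becomes a double bond. The sorting looks at the changing bonds and at which of them share an atom, at nothing beyond in the molecule; the members hold up to 10 non-hydrogen atoms. The reactant is an unsymmetrical urea. Its carbonyl carbon C1 bears the oxygen and two nitrogen atoms, N9 and N6. N9 carries one hydrogen and a vinyl group, attached through C2, the vinyl carbon that bears one hydrogen and is double-bonded to a terminal methylene. N6 carries one hydrogen and a methyl group. The bond N6-C2 forms, joining the nitrogen that bears the methyl group to the vinyl carbon. N9-C2 breaks, which removes the vinyl group from N9, and N6-C1 breaks, which detaches the carbonyl carbon from N6. N9-C1 rises to a double bond. At the saddle point C1, N9, C2 and N6 form a ring of four atoms. The products are two separate molecules: the enamine `C=[CH:2][NH:6]C`, whose N6 now bears the vinyl group, the methyl group and one hydrogen, and isocyanic acid `[NH:9]=[C:1]=O`, in which C1 carries double bonds to oxygen and to N9, and N9 bears one hydrogen. Counted from the minimum at the reactant end of the path: electronic energies, gas phase, geometries from B3LYP-D3(BJ)/def2-SVP throughout. This step's barrier is 69.9 kcal/mol at M06-2X/def2-TZVP and 68.3 kcal/mol at ωB97M-V/def2-TZVP: it moves by -1.6 kcal/mol. Of its class 162 steps are computed alike: for them that move has a median of -1.2 kcal/mol, and eight of ten lie between -1.9 kcal/mol and -0.5 kcal/mol: this step lies inside that span. The barrier at ωB97M-V/def2-TZVP of a next step computed alike is estimated by its barrier at M06-2X/def2-TZVP with the class's median added, give or take 0.7 kcal/mol: of the steps counted, eight of ten or more bear that out. Taken as it is, this step's barrier at M06-2X/def2-TZVP misses the one at ωB97M-V/def2-TZVP by 1.6 kcal/mol; adding the median gives 68.7 kcal/mol and leaves 0.4 kcal/mol: within the allowance. This step belongs to the 162 steps counted.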